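You have three bonds to settle in `COC(=O)C[CH2:9][S:7][S@:3](C(C)(C)C)=[O:2]>>COC(=O)C[CH:9]=[S:7].CC(C)(C)[S:3][OH:2]`: H9-O2 forms, H9-C9 breaks and S7-S3 breaks. As drawn, from left to right, this step is a syn elimination of a thiosulfinate over five centres, giving a thiocarbonyl compound and a sulfenic acid. What are you looking at on the left? One molecule, the thiosulfinate `COC(=O)C[CH2:9][S:7][S@@:3](=[O:2])C(C)(C)C`, with a methyl ester at one end of its chain and a tert-butyl group on S3 at the other. S3 also carries O2, and it is a stereocentre as drawn. And on the right? Two molecules: the thiocarbonyl compound `COC(=O)C[CH:9]=[S:7]` and the sulfenic acid `CC(C)(C)[S:3][OH:2]`. Where does H9 start? On C9, a methylene carbon, with a single methylene carbon between C9 and the ester carbonyl. What becomes of the two sulfur atoms? C9-S7 rises to a double bond, and S7 is the thiocarbonyl sulfur on the right. S3-O2 drops to a single bond, and S3 is the sulfur of the sulfenic acid on the right. S3 carries no stereo mark there. How many atoms take part? At the transition state the reacting atoms form a ring of five atoms: H9, C9, S7, S3 and O2. A single level serves throughout, B3LYP-D3(BJ)/def2-SVP in the gas phase, for geometries and harmonic frequencies too; each reaction energy is the difference between the separate, relaxed molecules of the two sides: what the product side has, less what the reactant side has; throughout this class one molecule becomes two. A correction of -2.6 kcal/mol leads from this step's reaction energy of 20.3 kcal/mol in electronic energy to 17.7 kcal/mol with zero-point energy. Zero-point energy is what vibrations hold even at absolute zero, and the correction is its change from the reactant side to the product side; one molecule ends as two, so some vibrations have turned into free motion, and the product side holds less zero-point energy. Over 8,900 computed steps of every class in which one molecule becomes two (up to 27 non-hydrogen atoms), the middle one of the corrections is -3.7 kcal/mol; four in five stay between -5.0 kcal/mol and -2.4 kcal/mol; without a class to go by, the rule by the count of molecules gives the estimate: the electronic reaction energy less 3.7 kcal/mol, with a margin of 1.3 kcal/mol. In this class by itself 96 steps are counted: a median correction of -2.4 kcal/mol, with four in five from -2.8 kcal/mol to -1.8 kcal/mol; the step told here stands inside that range. On a further step of the class the estimate of the reaction energy with zero-point energy is its electronic reaction energy less 2.4 kcal/mol, with a margin of 0.6 kcal/mol, that range's farthest reach from its median, which covers at least four in five of the counted steps; the two margins come from how far the corrections scatter; the error of the level itself is in neither. This step by the count of molecules: 16.6 kcal/mol, against 17.7 kcal/mol from the calculation, a gap of 1.1 kcal/mol, inside the count's margin of 1.3 kcal/mol. The class's rule, worked likewise: 20.3 kcal/mol less 2.4 kcal/mol gives 17.9 kcal/mol, and that lies 0.2 kcal/mol from the computed 17.7 kcal/mol, inside the class's margin of 0.6 kcal/mol; the nearer estimate is the class's.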